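Two bonds have to be made in `C1CC12[CH:7]=[CH:1][CH:3]=[CH:9]2.c1ccc([CH:5]=[S:6])cc1>>c1ccc([C@H:5]2[C@H:7]3C4(CC4)[C@H:9]([CH:3]=[CH:1]3)[S:6]2)cc1`, C7-C5 and C9-S6, and none has to be broken outright. The step drawn here, read from left to right, is a hetero-Diels-Alder reaction of a diene with a thiocarbonyl compound. The diene `[CH:1]1=[CH:7]C2([CH:9]=[CH:3]1)CC2` is a five-membered carbon ring with two double bonds, C7-C1 and C3-C9, linked through the single bond C1-C3. The fifth atom of that ring carries no label and joins C7 to C9; it is also a member of a three-membered carbon ring, a spiro centre shared by the two rings. C7 and C9, the two ends of the diene, each bear one hydrogen. The thiocarbonyl compound `[S:6]=[CH:5]c1ccccc1` is thiobenzaldehyde, with the double bond C5-S6; C5 bears one hydrogen and a phenyl group, and S6 bears no further substituent. On the product side stands `[CH:3]1=[CH:1][C@H:7]2[C@H:5](c3ccccc3)[S:6][C@@H:9]1C21CC1`, a bicyclic sulfide. C7-C5 joins one end of the diene to the thiocarbonyl carbon, and C9-S6 joins the other end to sulfur. C7-C1 drops to a single bond, C3-C9 drops to a single bond and C5-S6 drops to a single bond, while C1-C3 rises to a double bond. The atoms C7, C1, C3, C9, S6 and C5 make up a six-membered ring with C1-C3 as its one double bond. The unlabelled carbon bridges C7 and C9 across that ring and closes a five-membered ring with C7, C5, S6 and C9. C5, C7 and C9 are each drawn with a defined configuration. Reaction energies are differences between the separate, relaxed molecules of the two sides; the energies are electronic, in the gas phase; the two levels differ in how the energy is computed, not in the structures: the geometries are those of B3LYP-D3(BJ)/def2-SVP. From B3LYP-D3(BJ)/def2-SVP to B3LYP-D3(BJ)/def2-TZVP this step's reaction energy goes from -21.1 kcal/mol to -15.8 kcal/mol: a shift of +5.3 kcal/mol. In this class, with 160 steps counted, the median shift is +5.4 kcal/mol, with eight of ten between +4.4 kcal/mol and +6.3 kcal/mol; this step, one of those counted, lies inside that span. On a further step of the class, the class's rule gives that step's reaction energy at B3LYP-D3(BJ)/def2-TZVP as the one at B3LYP-D3(BJ)/def2-SVP plus 5.4 kcal/mol, usually to within 1.0 kcal/mol, as far as that span reaches from the median; what the margin covers is the shift's spread among the counted steps, not the error of either level. This step by the rule: -21.1 kcal/mol plus 5.4 kcal/mol comes to -15.7 kcal/mol, against -15.8 kcal/mol at B3LYP-D3(BJ)/def2-TZVP, a gap of 0.1 kcal/mol, inside the margin; if the 5.4 kcal/mol is left out, the gap comes to 5.3 kcal/mol.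

How often such an estimate holds was counted on some computed cases of the class; for further cases it may hold less often.

With the geometries unchanged, a better level, ωB97M-V/def2-TZVP, gives this step a reaction energy of -25.7 kcal/mol.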